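A: The forecaster had the drawn structures, the list of changing bonds, the level and the medium, and nothing from the calculation itself. The reactant is `[H]/N=[C:4]1\[C-:1](N)[C@@H:3](C)[N+:8]1(C)C`, the product `[H]/N=[C:4](\[C:1](N)=[CH:3]/C)[N:8](C)C`.

B: What can be read off the drawing?

A: The reactant holds a ring of four atoms: C1, C3, N8 and C4. C1 bears a formal negative charge and an amino group. N8 bears a formal positive charge and two methyl groups. C3 carries a methyl group, and C4 carries the imine nitrogen outside the ring. In the product the ring is open and both formal charges are gone. N8-C3 breaks. C1-C3 rises to a double bond. N8 stays on C4 as a dimethylamino group.

B: And what did the forecaster make of that?

A: The forecaster pictured an internal elimination in which the carbanion pushes out the ammonium nitrogen. It reasoned that a small charged ring would be eager to open. The forecaster thought the amino group on C1 would destabilise the negative charge, so that C1 should push electrons strongly. The forecaster judged the positively charged nitrogen to be an excellent leaving group. It expected the product to gain a conjugated system and to lie well below the reactant.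

B: Which guesses came out of this?

A: The forecaster concluded that the barrier should be low. It reasoned that a step releasing so much energy should have an early transition state, with the breaking bond expected to be stretched only a little and the ring expected to be recognisable.

B: Then the saddle point. Where does the geometry put the breaking bond?

A: The calculation gives an N8-C3 distance of 1.93 Å at the transition state.

B: A length alone says little about the electrons. What do you mean by bond order?

A: A convention for that: by bond order is meant the Wiberg bond order in the IAO basis, by charge the IAO charge, at B3LYP-D3(BJ)/def2-SVP on the data set's geometries. The calculation gives an N8-C3 bond order of 0.53 at the transition state and a C1-C3 bond order of 1.20. The other two ring bonds show a C4-C1 bond order of 1.28 and an N8-C4 bond order of 0.87.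

B: How far has the breaking bond come by that count?

A: On its share of the change: N8-C3 has made 40% of its change in bond order.

B: And the charges on the two atoms that part?

A: The calculation finds C3 with a charge of 0.02 e and N8 with a charge of -0.07 e.

B: Now the energies. Under what convention?

A: For the energies, the level is B3LYP-D3/TZVP in the gas phase and the energies are given in electronic energy, unless something else is named; a barrier is counted from the reactant as the data set optimised it on its own. The saddle point and the energies, at B3LYP-D3/TZVP, come from the RGD1 data set, which assigned the saddle point to this reaction with a trained classifier and reports no path followed from it at a DFT level; ours, on the data set's geometries, are the bond orders and charges, at B3LYP-D3(BJ)/def2-SVP. The data set lists this step in the opposite direction: the side told here as the reactant is the one that it lists as the product, and the barrier told here is counted from the data set's own energies of the saddle point and of that side.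

B: How high is the climb?

A: The calculation gives a 15.6 kcal/mol barrier in electronic energy at B3LYP-D3/TZVP in the gas phase (above the reactant as the data set optimised it on its own).

B: And the balance between the two sides?

A: The calculation gives a -46.0 kcal/mol reaction energy in electronic energy at B3LYP-D3/TZVP in the gas phase (between the molecules of the two sides, each as the data set optimised it on its own).

B: That leaves the way back.

A: For ring closure the calculation gives a reverse barrier in electronic energy at B3LYP-D3/TZVP in the gas phase (above the product as the data set optimised it on its own) that comes to 61.6 kcal/mol.

B: Take the items one by one. The length?

A: On N8-C3: the blind forecast of 1.95 Å for N8-C3 at the transition state was 0.02 Å too long, which counts as a hit.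

B: The barrier?

A: On its height: the blind forecast of 10.0 kcal/mol for the barrier in electronic energy at B3LYP-D3/TZVP in the gas phase (above the reactant as the data set optimised it on its own) was 5.6 kcal/mol too low.

B: And the place of the saddle point between the two sides?

A: On that: the blind forecast that the transition state would be early does not hold: the saddle point is central.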